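We write the step on the board: `[CH:7](/c1c(C)c(OC)c(CO)c(o1)=O)=[CH:4]\C(O)=O.[CH:6]1[CH:2]=[CH:5]C[CH:8]=1.C1CC(CCC1)NC(=S)Nc1cc(cc(C(F)(F)F)c1)C(F)(F)F>>[C@H:4]1([C@H:7]([C@@H:8]2[CH:6]=[CH:2][C@H:5]1C2)c1c(c(c(c(=O)o1)CO)OC)C)C(O)=O.S=C(Nc1cc(C(F)(F)F)cc(c1)C(F)(F)F)NC1CCCCC1`. The forecaster reasoned that the cyclopentadiene should add across C7-C4 in one step, with both new bonds forming at a single transition state. As drawn, the step is a Diels-Alder reaction of an unsaturated carbonyl compound with a thiourea beside it. The forecaster was shown the structures, the changing bonds, the method and the questions, but no number.

Next comes its argument on the two new bonds. The forecaster reasoned that the acid on C4 and the ring on C7 would both pull electrons from the alkene, but unequally. It thought the acid would act directly on the alkene. The forecaster expected the aryl cyclohexyl thiourea to stay covalently unchanged and to strengthen that pull at the carbonyl oxygen of the acid. The forecaster judged the ring a weaker acceptor because its methoxy group would donate electrons into the lactone and offset much of the ring's pull. The forecaster reasoned that the largest coefficient of the lowest empty orbital should lie on C7. That should favour C7-C8 forming earlier, and C4-C5 should stay behind it. The forecaster thought the size of the ring on C7 would oppose this somewhat. The forecaster argued that the ring's conjugation could stabilise charge developing at C7 and limit the imbalance. So it expected a moderately asynchronous transition state, with C7-C8 the shorter of the two new bonds and C4-C5 the longer.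

Then the energy. The forecaster reasoned that the cyclopentadiene would be very reactive because it was locked in the required shape. The forecaster expected the acid on the alkene to help as well. It assumed that the two substituents on the alkene would add some cost, and that partly lost conjugation between alkene and ring would add more. It expected the pull at the carbonyl oxygen to bring the barrier down somewhat. The forecaster judged that these effects would balance at one figure for the electronic barrier.

We turn to the calculation. A neural network potential named OrbMol v2 provided the energies and structures. The potential mimics ωB97M-V/def2-TZVPD. Geometries and energies both carry a correction from a small network taught on like steps at the potential's target DFT level. Gas-phase electronic energy is meant, measured from the path's first minimum; at the reactant end the molecules lie together as one complex.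

The computed structure has C7-C8 measuring 2.12 Å at the saddle point. The guess of 2.13 Å for C7-C8 is 0.01 Å longer than the calculated value. The other new bond stands with C4-C5 at 2.28 Å at the transition state. The forecast of 2.42 Å for C4-C5 is 0.14 Å longer than the calculated value.

Now the bonds themselves. The Wiberg bond orders were taken from GFN2-xTB. The two new bonds carry a C7-C8 bond order of 0.36 at the saddle point and a C4-C5 bond order of 0.27. The alkene carbons give a C7-C4 bond order of 1.39. Around the ring of the cyclopentadiene we read a C8-C6 bond order of 1.42, a C6-C2 bond order of 1.42 and a C2-C5 bond order of 1.46. Beside these we set C7-C8 at 1.57 Å at the path's end and C4-C5 at 1.57 Å at the path's end.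

The step as a whole has a reaction energy of -18.6 kcal/mol, between the two end minima, where the products lie together as one complex. The transition state stands with a barrier that comes to 18.6 kcal/mol. The blind forecast of 16.0 kcal/mol for the barrier lies 2.6 kcal/mol under the calculated value. The barrier counts from a single arrangement and conformer of the partners, and a lower one is not ruled out. The drawing leaves out a hydrogen bond from a hydrogen on nitrogen of the aryl cyclohexyl thiourea to a carbonyl oxygen (two bonds from C4), present at all three points. The drawing leaves out a hydrogen bond from another hydrogen on nitrogen of the aryl cyclohexyl thiourea to a carbonyl oxygen (two bonds from C4), present at all three points.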